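`CC[O:8][C@@:1]1(CC2CCC2)[N:4]=[N:3]1>>CC[O:8][C:1]CC1CCC1.[N:4]#[N:3]`

`CC[O:8][C@@:1]1(CCOC)[N:4]=[N:3]1>>CC[O:8][C:1]CCOC.[N:4]#[N:3]`

The two reactions drawn here belong to one class: read from left to right, each is a loss of dinitrogen from a diazirine to a carbene.

Both reactions share the same reacting core. In the cyclobutyl member and in the methoxymethyl member alike, C1, N3 and N4 make up the three-membered diazirine ring, drawn with a double bond between N3 and N4. C1 is the one carbon of that ring, and it carries two substituents outside it: an ethoxy group, bound through O8, and a methylene carbon. Two bonds break in each reaction, C1-N4 and C1-N3, and the ring opens; the drawing shows no new bond to a further atom. N3 and N4 stay joined and form the first product, dinitrogen, drawn with a triple bond. C1 remains in the second product as the carbene carbon, bonded to O8 and to the methylene carbon. The one group that is changed stands on that methylene carbon. In the cyclobutyl member it is a ring of four carbon atoms, joined through one of them; in the methoxymethyl member it is a methoxymethyl group. This group therefore sits one carbon away from C1, not on a reacting atom but on a direct neighbour of one, and it is carried unchanged into the carbene.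

All barriers here are electronic energies in the gas phase; no structure is optimised anew for either level: the geometries are those of B3LYP-D3(BJ)/def2-SVP; no lower barrier is named where the two lie within 1.0 kcal/mol; for either member a barrier is the height above the reactant at its lowest located minimum.

At B3LYP-D3(BJ)/def2-SVP the calculation gives 28.3 kcal/mol for the cyclobutyl member and 28.7 kcal/mol for the methoxymethyl member; at 0.4 kcal/mol apart the two are too close to call.

For the cyclobutyl member the barrier at ωB97M-V/def2-TZVP is 30.0 kcal/mol, for the methoxymethyl member it is 31.8 kcal/mol; the cyclobutyl member's is the lower by 1.8 kcal/mol.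

Set against B3LYP-D3(BJ)/def2-SVP, ωB97M-V/def2-TZVP moves the cyclobutyl member's barrier by +1.7 kcal/mol and the methoxymethyl member's by +3.1 kcal/mol; the methoxymethyl member's barrier less the cyclobutyl member's makes a gap of +0.4 kcal/mol before the change and of +1.8 kcal/mol after, a move of 1.4 kcal/mol.

Across 102 counted pairs of 78 reactions in this class, the median size of a barrier's move is 0.6 kcal/mol, that of a gap's move 0.6 kcal/mol; 1.2 kcal/mol or less holds for eight of ten gaps; where the gap is called at B3LYP-D3(BJ)/def2-SVP, in 60 pairs, the order holds at ωB97M-V/def2-TZVP in 58, turns in none and is too close to call in 2; this pair is one of those counted.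

When a further pair of the class is taken up, the estimate of the gap at ωB97M-V/def2-TZVP is the gap at B3LYP-D3(BJ)/def2-SVP, to within 1.2 kcal/mol in eight cases of ten; against a gap's 0.6 kcal/mol, a barrier's own median move is 0.6 kcal/mol: no more; the 1.2 kcal/mol comes from the spread of the gaps' moves and holds nothing of the error of either level.

This pair's gap moves by 1.4 kcal/mol, beyond the 1.2 kcal/mol that eight of ten keep; and an order that cannot be called at B3LYP-D3(BJ)/def2-SVP is called at ωB97M-V/def2-TZVP: the lower barrier is the cyclobutyl member's.

How often such an estimate holds was counted on some computed cases of the class; for further cases it may hold less often.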